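The forecaster could see the drawn structures and nothing else. On one side stands the lactone `O=[C:4]1[CH2:2][CH:6]=[CH:3][C@H:9](Cc2ccccc2)[O:7]1`, a six-membered ring of C4, C2, C6, C3, C9 and O7, with a benzyl group on C9. On the other side stand carbon dioxide, `O=[C:4]=[O:7]`, and the diene `[CH2:2]=[CH:6]/[CH:3]=[CH:9]\Cc1ccccc1`. The list of changing bonds was given as well: C2-C4 and C9-O7 break, C2-C6, C3-C9 and O7-C4 rise to double bonds, and C6-C3 drops to a single bond. What it could not see was any number of the calculation, neither an energy nor a distance.

What would the climb cost? The forecaster reasoned that this step was the reverse of a six-atom cycloaddition. The forecaster expected one cyclic transition state with no intermediate. The forecaster argued that a strong ester carbon-oxygen bond and a carbon-carbon bond would have to weaken in the same step. The forecaster concluded that the barrier would come mostly from the intrinsic cost of this cyclic reorganisation.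

How would the two breaking bonds share the work? The forecaster expected C9-O7 to stretch the more of the two. The forecaster reasoned that C9 would take on allylic character as this bond stretched and that the adjacent benzyl carbon would add stabilisation. The forecaster argued that the carbon-oxygen bond should be the weaker partner in the ester and that its cleavage should lead more directly toward linear carbon dioxide. C2-C4 joins an unsubstituted methylene to the carbonyl carbon. That bond should lag slightly and stay somewhat shorter.

Where on the path would the saddle point lie? The forecaster reasoned that the reaction would be close to thermoneutral, that both bonds would be comparably stretched, and that the transition state should sit near the middle of the path.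

Now to the calculation, and to the height of the saddle point. Barriers are counted from the reactant at its lowest located minimum; unless something else is named they are given in electronic energy, in the gas phase, at PBE0-D3(BJ)/def2-TZVP//B3LYP-D3(BJ)/def2-SVP. The step as a whole carries a reaction energy of 8.1 kcal/mol in electronic energy between the separate, relaxed molecules of the two sides at PBE0-D3(BJ)/def2-TZVP//B3LYP-D3(BJ)/def2-SVP in the gas phase. Keeping the structures of the saddle point and of the minima on both sides as B3LYP-D3(BJ)/def2-SVP gave them, the barrier in electronic energy above the reactant at its lowest located minimum in the gas phase is 46.2 kcal/mol at B3LYP-D3(BJ)/def2-SVP, 53.2 kcal/mol at M06-2X/6-311+G(d,p), 52.6 kcal/mol at ωB97M-V/def2-TZVP, 50.6 kcal/mol at ωB97X-D/def2-TZVP and 48.4 kcal/mol at PBE0-D3(BJ)/def2-TZVP. The blind forecast of 40.0 kcal/mol for the barrier in electronic energy above the reactant at its lowest located minimum at PBE0-D3(BJ)/def2-TZVP//B3LYP-D3(BJ)/def2-SVP in the gas phase came out 8.4 kcal/mol too low.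

What happens to the carbon-carbon bond of the ring? In the optimised structures it opens from a C2-C4 distance of 1.52 Å at the reactant end of the path to a C2-C4 distance of 1.79 Å at the transition state. The forecast of 2.15 Å for C2-C4 came out 0.36 Å too long.

And the carbon-oxygen bond? Its path runs from a C9-O7 distance of 1.44 Å at the reactant end of the path to a C9-O7 distance of 2.24 Å at the transition state. The forecast of 2.25 Å for C9-O7 came out 0.01 Å too long, which counts as a hit.

One question remains, and it needs a scale. The charges are IAO charges and the bond orders are of Wiberg's kind, in the IAO basis, at B3LYP-D3(BJ)/def2-SVP. How far have the two breaking bonds come at the saddle point? The bond order of C9-O7 at the transition state, 0.24, is smaller than that of C2-C4, 0.60. C2-C4 stands at 38% of its change in bond order at the transition state, and C9-O7 stands at 74% of its change in bond order. The path has a single stage, and along the path C9-O7 changes before C2-C4. On average the two breaking bonds stand at 56% of their change in bond order at the transition state, with a synchronicity of 0.68 at the transition state. The blind forecast that the transition state would be central holds: the saddle point is central.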